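`[cH:6]1[cH:9][n:2][n:8][cH:4][n:5]1.CC(C)/[CH:10]=[CH:11]/C>>CC(C)[C@@H:10]1[C@H:4]2[N:8]=[N:2][C@H:9]([CH:6]=[N:5]2)[C@H:11]1C`

`[cH:6]1[cH:9][n:2][n:8][cH:4][n:5]1.C/[CH:11]=[CH:10]/Sc1ccccc1>>C[C@H:11]1[C@@H:9]2[CH:6]=[N:5][C@@H:4]([N:8]=[N:2]2)[C@@H:10]1Sc1ccccc1`

The two reactions shown share their class: either one, taken from left to right as drawn, is a Diels-Alder reaction of an azine with an alkene or allene.

Both the isopropyl member and the phenylthio member have on the left-hand side the same six-membered ring of three nitrogen and three carbon atoms, beside an open-chain alkene with a methyl group on one alkene carbon. Each right-hand side is a single bicyclic molecule. That molecule has two bonds that the left-hand side lacks: C9-C11 and C4-C10 form, joining the alkene carbons C11 and C10 to the ring carbons C9 and C4, which have two ring atoms between them on either side. No connection between atoms is gone. C10-C11 drops to a single bond. In the former ring, C9-N2, N8-C4, C6-C9 and C4-N5 each drop to a single bond, while N2-N8 and C6-N5 each rise to a double bond. C4 and C9 are the bridgeheads of the right-hand side, linked by three bridges: N8 and N2, N5 and C6, C10 and C11. The one group that is changed sits on C10: the isopropyl member carries an isopropyl group there, and the phenylthio member a phenylthio group, attached through its sulfur atom. On the left-hand side, C10 is an alkene carbon, and the group stands directly on this atom whose bonds change. On the right-hand side, the group stands on the same atom, now a ring carbon bonded to C4 and C11.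

Gas phase and electronic energy are common to the four reaction energies; for both members the reaction energy is taken between the separate, relaxed molecules of the two sides, right-hand side less left-hand side; lower means further towards the negative; at 1.0 kcal/mol or less apart, two reaction energies are too close to call; the same structures, those optimised at B3LYP-D3(BJ)/def2-SVP, are used at both levels.

Taken at B3LYP-D3(BJ)/def2-SVP, the reaction energy is -15.1 kcal/mol in the isopropyl member's case and -14.2 kcal/mol in the phenylthio member's: too close to call, the difference being 0.9 kcal/mol.

The isopropyl member has a reaction energy of -19.0 kcal/mol at ωB97M-V/def2-TZVP, the phenylthio member one of -17.2 kcal/mol; the difference comes to 1.8 kcal/mol, and the lower value belongs to the isopropyl member.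

Run the phenylthio member's reaction forwards and the isopropyl member's backwards, on paper: the energy of that exchange is the phenylthio member's reaction energy less the isopropyl member's.

The shifts from B3LYP-D3(BJ)/def2-SVP to ωB97M-V/def2-TZVP are -3.9 kcal/mol (the isopropyl member) and -3.0 kcal/mol (the phenylthio member); the difference reads +0.9 kcal/mol at B3LYP-D3(BJ)/def2-SVP and +1.8 kcal/mol at ωB97M-V/def2-TZVP and so changes by 0.9 kcal/mol.

In this class, where 319 pairs of 277 reactions are counted, 0.6 kcal/mol is the median size of a difference's change, 3.7 kcal/mol that of a reaction energy's shift; in eight pairs out of ten the change is 1.2 kcal/mol or less; a lower member can be named at B3LYP-D3(BJ)/def2-SVP in 233 pairs: at ωB97M-V/def2-TZVP the same member is lower in 198, the other in 1, and the call is too close in 34; the pairs counted for the class include this pair.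

In the case of one more pair from this class, the difference at B3LYP-D3(BJ)/def2-SVP serves as the estimate at ωB97M-V/def2-TZVP, to within 1.2 kcal/mol eight times out of ten; the ranking is kept in 198 of 233 ranked pairs; for a single reaction energy the median shift is 3.7 kcal/mol: at least twice a difference's 0.6 kcal/mol; the counts compare one setting with the other and give no verdict on either level.

This pair's own difference changes by 0.9 kcal/mol between the two settings, within the rule's 1.2 kcal/mol; at B3LYP-D3(BJ)/def2-SVP no lower member can be named, while at ωB97M-V/def2-TZVP the isopropyl member lies lower.

How often such an estimate holds was counted on some computed cases of the class; for further cases it may hold less often.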